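What happens to this open chain when it closes on itself, and how high is the barrier on the way?

Take the step as drawn, with the groups on its reacting atoms in view: `CO/[C:4]([CH:5]=[CH2:7])=[CH:6]\CCC/[CH:8]=[CH:3]/C(F)(F)F>>CO[C:4]1=[CH:5][CH2:7][C@H:3](C(F)(F)F)[C@H:8]2CCC[C@@H:6]12`. As drawn, from left to right, this step is an intramolecular Diels-Alder reaction.

Start at C4. It carries the methoxy group, and it is joined by a double bond to C6 and by a single bond to C5. C5 bears one hydrogen and is double-bonded to C7, a methylene end. C7, C5, C4 and C6 make up a chain of four carbons with alternating double and single bonds: this is the diene. C6 bears one hydrogen and the tether, three methylene groups in a row, which runs to C8. C8 is double-bonded to C3, and C3 carries the trifluoromethyl group; each of these two atoms also bears one hydrogen. This double bond is the partner of the diene, and it belongs to the same molecule.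

Two bonds form. C7-C3 forms between the methylene end and the carbon with the trifluoromethyl group. C6-C8 forms between the two carbons that the tether already links. C3-C8 drops to a single bond. C7-C5 drops to a single bond. C4-C6 drops to a single bond. C5-C4 rises to a double bond.

New in the product is a six-membered ring of C4, C5, C7, C3, C8 and C6, with the methoxy group on the ring's one double bond, at C4, and the trifluoromethyl group on C3. The tether now closes a five-membered ring that shares C6 and C8 with the six-membered one, and C3, C8 and C6 are each drawn with a set configuration.

In this class one molecule passes through the saddle point; level, geometries and harmonic frequencies: B3LYP-D3(BJ)/def2-SVP; an ideal gas, 298.15 K, 1 atm; barriers count from the reactant at its lowest located minimum. From electronic to Gibbs free energy a barrier adds three changes: zero-point energy, thermal enthalpy, and entropy times minus the temperature. This reaction's barrier: 19.8 kcal/mol in electronic energy, 22.1 kcal/mol in free energy; the correction is +2.3 kcal/mol. One molecule keeps its translation and nearly all its rotation: the entropy term alone comes to +2.9 kcal/mol. Four in five of 338 counted reactions of the class show a correction from +2.8 kcal/mol to +5.1 kcal/mol, median +4.1 kcal/mol; here it lies under that range. Among these reactions a correction of +4.1 kcal/mol brought the electronic barrier to the one in free energy, within a margin of 1.3 kcal/mol, in at least four cases in five. Here: 23.9 kcal/mol by the sum, 22.1 kcal/mol by the calculation: 1.8 kcal/mol apart, outside the margin.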